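`C[C:9](C)=[N+:1](C(F)F)[B-:2](F)(F)[CH2:4][CH:7]=[CH2:6]>>C[C:9](C)([CH2:6][CH:7]=[CH2:4])[N:1](C(F)F)[B:2](F)F`

`C[N+:1]([B-:2](F)(F)[CH2:4][CH:7]=[CH2:6])=[C:9](C)C>>C[N:1]([B:2](F)F)[C:9](C)(C)[CH2:6][CH:7]=[CH2:4]`

The pair shown is made of two reactions of a single class: each time, from left to right as drawn, a transfer of the allyl group from boron to the imine carbon within the adduct of an allylborane with an imine, over a ring of six, giving an aminoborane.

The single change between the two structures is the group on N1: difluoromethyl in the difluoromethyl member, methyl in the methyl member. On the left-hand side of each reaction stands one molecule with two formal charges, positive on N1 and negative on B2. There N1 is doubly bonded to C9, B2 bears two fluorine atoms and the allyl group through C4, and C6 and C7 are joined by the carbon-carbon double bond. On the right-hand side stands one molecule without formal charges, in which C9 carries the allyl group through C6 and C4 is the methylene end of the double bond. In both members C6-C9 forms and C4-B2 breaks. In the same reaction C6-C7 drops to a single bond, C7-C4 rises to a double bond and N1-C9 drops to a single bond. The changed group stands on N1 on both sides of each reaction: directly on an atom whose bonds change, with N1 linking it to C9 and to B2.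

Both reaction energies are defined alike: the difference between the reactant and the product, each at its lowest located minimum, with the left-hand side subtracted; reactants and products keep the structures optimised at B3LYP-D3(BJ)/def2-SVP, at whichever level their energy is computed; which member has the lower, that is the more negative, reaction energy is said only for differences above 1.0 kcal/mol; gas phase and electronic energy are common to the four reaction energies. At B3LYP/def2-SVP, -20.1 kcal/mol is computed as the reaction energy of the difluoromethyl member, -12.8 kcal/mol as that of the methyl member; the two differ by 7.3 kcal/mol, with the difluoromethyl member the lower. At B3LYP-D3(BJ)/def2-SVP the difluoromethyl member shows a reaction energy of -20.5 kcal/mol, the methyl member one of -13.4 kcal/mol, so that the difluoromethyl member lies 7.1 kcal/mol lower. On paper, the methyl member's reaction forwards and the difluoromethyl member's backwards add up to an exchange, whose energy is the methyl member's reaction energy less the difluoromethyl member's. The step from B3LYP/def2-SVP to B3LYP-D3(BJ)/def2-SVP changes the reaction energy of the difluoromethyl member by -0.4 kcal/mol and that of the methyl member by -0.6 kcal/mol: the difference goes from +7.3 kcal/mol to +7.1 kcal/mol, a change of 0.2 kcal/mol. From 134 reactions of this class 182 pairs were formed and counted: one reaction energy shifts by 0.6 kcal/mol and a pair's difference by 0.6 kcal/mol (median sizes); in eight pairs out of ten the difference changes by 1.5 kcal/mol at most; ranking is possible at B3LYP/def2-SVP for 123 pairs: at B3LYP-D3(BJ)/def2-SVP the ranking comes out the same in 85, opposite in 3, too close to call in 35; the pairs counted for the class include this pair. For one more pair from the class, the difference at B3LYP/def2-SVP serves as the estimate at B3LYP-D3(BJ)/def2-SVP, to within 1.5 kcal/mol eight times out of ten; the lower member stays the lower in 85 of 123 pairs that can be ranked; here the difference is no steadier than a single reaction energy, whose median shift is 0.6 kcal/mol against 0.6 kcal/mol; agreement between the two settings is counted; the accuracy of either level is a separate matter. Held against that rule, this pair's difference changes by 0.2 kcal/mol, within the rule's 1.5 kcal/mol; at B3LYP/def2-SVP as at B3LYP-D3(BJ)/def2-SVP, the lower reaction energy belongs to the difluoromethyl member.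

How often such an estimate holds was counted on some computed cases of the class; for further cases it may hold less often.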